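In `O=[N+]([O-])[C:2]1=[C:7](C(F)(F)F)[C@@H:5]2[C:1](Cl)=[CH:11][C@H:3]1[CH2:10][CH2:4]2>>O=[N+]([O-])[c:2]1[cH:3][cH:11][c:1](Cl)[cH:5][c:7]1C(F)(F)F.[CH2:4]=[CH2:10]` the nitro group sits on C2 and the trifluoromethyl group on C7, the two ends of one double bond. The chlorine sits on C1, which is doubly bonded to C11. The bridgeheads C3 and C5 each carry one hydrogen. C3 is bonded to C2 and C11, while C5 is bonded to C7 and C1. The atoms C1, C11, C3, C2, C7 and C5 thus make up a ring, and the two-carbon bridge of C10 and C4 spans it from C3 to C5. Two bonds break, C3-C10 and C5-C4, and C4-C10 rises to a double bond. The bridge leaves as `C=C`, and the ring stays behind as `O=[N+]([O-])c1ccc(Cl)cc1C(F)(F)F`.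

The step drawn here, read from left to right, is a retro-Diels-Alder loss of an alkene from a bicyclooctadiene to an arene.

From these structures the forecaster reasoned that the two isolated double bonds would become a benzene ring and that this change would release stabilisation. It expected the nitro and trifluoromethyl groups to be better accommodated on that ring than on a bridged alkene. The forecaster concluded that the reaction would run downhill. The forecaster thought that the transition state would already feel the stabilisation of the emerging ring. The cage should also weaken the two breaking bonds. The electron-poor alkene and the chloro substituent should lower the barrier somewhat further.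

The first question is how high the saddle point lies. Unless something else is named, barriers are counted from the reactant at its lowest located minimum and given in electronic energy, in the gas phase, at ωB97M-V/def2-TZVP//B3LYP-D3(BJ)/def2-SVP. The calculation gives a barrier of 35.3 kcal/mol at ωB97M-V/def2-TZVP//B3LYP-D3(BJ)/def2-SVP in the gas phase, in electronic energy, above the reactant at its lowest located minimum. The blind forecast of 28.0 kcal/mol for the barrier in electronic energy above the reactant at its lowest located minimum at ωB97M-V/def2-TZVP//B3LYP-D3(BJ)/def2-SVP in the gas phase was 7.3 kcal/mol too low.

This value is the starting point for the other kinds of energy. Zero-point energy is the vibrational energy that a molecule retains even in its lowest vibrational state. The first entry on this route is a barrier of 32.4 kcal/mol at ωB97M-V/def2-TZVP//B3LYP-D3(BJ)/def2-SVP in the gas phase, in electronic energy with zero-point energy, above the reactant at its lowest located minimum. Next comes a barrier of 32.7 kcal/mol at ωB97M-V/def2-TZVP//B3LYP-D3(BJ)/def2-SVP in the gas phase, in enthalpy, above the reactant at its lowest located minimum. The free energy brings a barrier of 32.8 kcal/mol at ωB97M-V/def2-TZVP//B3LYP-D3(BJ)/def2-SVP in the gas phase, in free energy (harmonic, 1 atm), above the reactant at its lowest located minimum. The treatment of the low modes brings a barrier of 32.4 kcal/mol at ωB97M-V/def2-TZVP//B3LYP-D3(BJ)/def2-SVP in the gas phase, in free energy (low modes after Grimme, 1 atm), above the reactant at its lowest located minimum. The change of standard state gives a barrier of 32.4 kcal/mol at ωB97M-V/def2-TZVP//B3LYP-D3(BJ)/def2-SVP in the gas phase, in free energy (low modes after Grimme, 1 M), above the reactant at its lowest located minimum.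

The structures can also be held fixed while the method changes. On that footing, the barrier in electronic energy above the reactant at its lowest located minimum in the gas phase, always with the saddle point and the minima on both sides as optimised at B3LYP-D3(BJ)/def2-SVP, comes to 28.9 kcal/mol at B3LYP-D3(BJ)/def2-SVP, 28.7 kcal/mol at B3LYP-D3(BJ)/6-31G(d), 35.1 kcal/mol at PBE0-D3(BJ)/def2-SVP, 36.0 kcal/mol at ωB97X-D/def2-TZVP and 35.3 kcal/mol at ωB97M-V/def2-TZVP.

What remains is where the step leads. The path shows a 2.3 kcal/mol reaction energy at ωB97M-V/def2-TZVP//B3LYP-D3(BJ)/def2-SVP in the gas phase, in electronic energy, between the minima at the two ends of the path. The step carries a 6.3 kcal/mol reaction energy at ωB97M-V/def2-TZVP//B3LYP-D3(BJ)/def2-SVP in the gas phase, in electronic energy, between the separate, relaxed molecules of the two sides. The blind forecast of -42.0 kcal/mol for the reaction energy in electronic energy between the separate, relaxed molecules of the two sides at ωB97M-V/def2-TZVP//B3LYP-D3(BJ)/def2-SVP in the gas phase was 48.3 kcal/mol too low.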